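`C=C/[CH:5]=[N+:4](\C)[CH2-:1].C[C:3]#[C:7]CO`

C5-C3 and C1-C7 are the two bonds to make in `C=C/[CH:5]=[N+:4](\C)[CH2-:1].C[C:3]#[C:7]CO>>C=C[C@H:5]1[N:4](C)[CH2:1][C:7](CO)=[C:3]1C`. In the same step C5-N4 drops to a single bond and the triple bond C3-C7 drops to a double bond. The product ring holds five atoms: C5, N4, C1, C7 and C3. That drawing has the hydroxymethyl alkyne `C[C:3]#[C:7]CO` as the partner of `C=C/[CH:5]=[N+:4](/[CH2-:1])C`. The second reaction keeps `C=C/[CH:5]=[N+:4](/[CH2-:1])C` and uses the trifluoromethyl alkyne `C[C:3]#[C:7]C(F)(F)F`. The methyl group on C3 stays as it is. The one group that differs hangs on C7, an atom that gains a bond, C1-C7, in this very step.

Swapping one alkyne for another is a routine change for me, and I want to know what it does. What happens to the barrier? Does the swap touch only the bond at its own carbon, or C5-C3 as well? Where does each reaction end?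

Unless the sentence names something else, read every energy as electronic energy at ωB97M-V/def2-TZVP on geometries from B3LYP-D3(BJ)/def2-SVP in the gas phase and every barrier as measured from the separated molecules. For the barrier itself, from the trifluoromethyl member to the hydroxymethyl member the barrier in electronic energy above the separated molecules at ωB97M-V/def2-TZVP//B3LYP-D3(BJ)/def2-SVP in the gas phase goes up by 5.1 kcal/mol, from -4.7 kcal/mol to 0.4 kcal/mol.

Now to the two transition states, and how far each bond has come; here by bond order is meant the Wiberg bond order in the IAO basis, at B3LYP-D3(BJ)/def2-SVP. As for their place on the path, the transition state is early in both members. The bond to look at next is C1-C7, the one made at the carbon carrying the changed group. How far has it come in each member? The share of its change in bond order that C1-C7 has made at the transition state of the trifluoromethyl member, 17%, is smaller than that at the transition state of the hydroxymethyl member, 24%.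

C5-C3 is the other new bond, made at the neighbouring alkyne carbon. The two members are about the same in the share of its change in bond order that C5-C3 has made and the synchronicity, all at the transition state. Which of the two new bonds has come further in the trifluoromethyl member? At the transition state of the trifluoromethyl member, C1-C7 and C5-C3 are about equally far along. Counting both new bonds at once, the two forming bonds have made 15% of their change in bond order on average at the transition state of the trifluoromethyl member, and the two forming bonds have made 20% of their change in bond order on average at the transition state of the hydroxymethyl member.

At the end of the step, with the ring closed, the reaction energy in electronic energy between the separate, relaxed molecules of the two sides at ωB97M-V/def2-TZVP//B3LYP-D3(BJ)/def2-SVP in the gas phase for the hydroxymethyl member, -83.4 kcal/mol, is higher than that for the trifluoromethyl member, -87.7 kcal/mol. Taking the barriers once more, the barrier in electronic energy above the separated molecules at B3LYP-D3(BJ)/def2-SVP in the gas phase for the hydroxymethyl member, -1.8 kcal/mol, is higher than that for the trifluoromethyl member, -7.1 kcal/mol.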